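`O=[C:2]([CH:6]=[N+:8]=[N-:9])[CH2:5]c1ncco1`

Start with what stands at the reacting atoms: C2 is a carbonyl carbon, C6 beside it carries one hydrogen and the diazo group, and C5 on the other side of C2 is a methylene that bears the ring. Here is the step as drawn: `O=[C:2]([CH:6]=[N+:8]=[N-:9])[CH2:5]c1ncco1>>[N:9]#[N:8].O=[C:2]=[CH:6][CH2:5]c1ncco1`. The step drawn here, read from left to right, is a Wolff rearrangement.

What do you have on the left? One molecule, a diazo ketone. Its ring is an oxazole, with five ring atoms: one nitrogen, one oxygen and three carbons. The methylene is attached to the ring carbon between the nitrogen and the oxygen. In the diazo group, C6 is bonded to N8, N8 is double-bonded to N9, and the formal charges are plus on N8 and minus on N9.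

And on the right? You have two molecules, both without formal charges: dinitrogen, with N8-N9 drawn as a triple bond, and a ketene. Which bonds differ? C5-C6 is the new bond, as C5 passes from C2 to C6. C5-C2 breaks, and C6-N8 breaks too, which releases dinitrogen. C2-C6 rises to a double bond. In the ketene, C2 is bonded to just the oxygen and C6, while C6 holds its hydrogen and C5.

All energies are electronic energies in the gas phase; both levels are run on one set of geometries, from B3LYP-D3(BJ)/def2-SVP; a reaction energy is the difference between the separate, relaxed molecules of the two sides. The reaction energy of this step is -23.7 kcal/mol at B3LYP/def2-SVP, -20.3 kcal/mol at B3LYP-D3(BJ)/def2-SVP: a shift of +3.4 kcal/mol. In this class, with 110 steps counted, the shift has its median at +3.0 kcal/mol; +2.1 kcal/mol to +3.8 kcal/mol holds eight of ten; this step, one of those counted, lies inside that span. With a further step of this class in hand, add 3.0 kcal/mol to the value at B3LYP/def2-SVP, and the result estimates that step's reaction energy at B3LYP-D3(BJ)/def2-SVP; 0.9 kcal/mol is the margin, that span's farthest reach from its median; the margin is on the shift between the two levels alone, not on how accurate either level is. Worked on this step, -23.7 kcal/mol plus 3.0 kcal/mol makes -20.7 kcal/mol; at B3LYP-D3(BJ)/def2-SVP the calculation gives -20.3 kcal/mol; the two values lie 0.4 kcal/mol apart, inside the margin. On the same geometries the more reliable ωB97M-V/def2-TZVP gives this step a reaction energy of -32.2 kcal/mol.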